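`O=[C:8]=[N:7][O:2][CH2:4]O`

The bonds to be made and broken lie among C4, N7, O2 and C8 in `O=[C:8]=[N:7][O:2][CH2:4]O>>O=[C:8]1[N:7]([CH2:4]O)[O:2]1`. A carbon-nitrogen bond forms, a carbon-oxygen bond forms, a carbon-oxygen bond breaks and a carbon-nitrogen double bond becomes a single bond: this pattern the step shares with the other members of its class, steps that start from one molecule, all from a public data set, all recomputed alike. The sorting looks at the changing bonds and at which of them share an atom, at nothing beyond in the molecule; the members hold up to 9 non-hydrogen atoms.

The reactant is a small open chain of six non-hydrogen atoms. At one end, C8 carries a terminal oxygen through a double bond and is double-bonded to N7 as well, a cumulated unit of the isocyanate kind. N7 bears no hydrogen, and its other neighbour is O2. O2 links N7 to C4, a methylene carbon with a hydroxyl group as its remaining substituent. No atom in either structure carries a formal charge. The hydroxymethyl unit built on C4 has to leave O2 and attach to N7: C4-O2 breaks and C4-N7 forms. O2 then needs a new partner, which it finds in C8, and O2-C8 forms. N7-C8 drops to a single bond. What is new in the product is a ring of three atoms, made up of C8, N7 and O2. In that ring, C8 is a carbonyl carbon bonded to both N7 and O2, and N7 now bears the hydroxymethyl group.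

Electronic energies in the gas phase, barriers from the minimum at the reactant end of the path; both levels on geometries from B3LYP-D3(BJ)/def2-SVP. From B3LYP-D3(BJ)/def2-SVP to ωB97M-V/def2-TZVP this step's barrier goes from 72.0 kcal/mol to 69.6 kcal/mol: by -2.4 kcal/mol. The class's own record, 74 steps computed alike: a median move of +0.9 kcal/mol, eight of ten from -3.3 kcal/mol to +3.1 kcal/mol: this step lies inside that span. The class's median move, +0.9 kcal/mol, is smaller than the allowance, so it is the allowance that counts; for a next step computed alike expect the barrier at ωB97M-V/def2-TZVP within 4.2 kcal/mol of its barrier at B3LYP-D3(BJ)/def2-SVP plus the class's median: the sum lay that near in eight of ten or more of the steps counted. This step's own barriers, 72.0 kcal/mol at B3LYP-D3(BJ)/def2-SVP and 69.6 kcal/mol at ωB97M-V/def2-TZVP, differ by 2.4 kcal/mol; with the median added the sum reads 72.9 kcal/mol and misses by 3.3 kcal/mol: within the allowance; for this one step adding the median widens the miss. This step is itself among the 74 steps counted.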